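Student: How high is the barrier when this alkene and this imine close to a four-membered ring, and what does the transition state look like?

Tutor: Let us start where a forecaster started who saw only the drawn structures. The forecaster thought at once of a ring closure in which two neutral pi systems join through both of their doubly bonded atoms. It reasoned that such a closure should be orbitally disfavoured when both new bonds grow evenly. The forecaster expected an uneven transition state with polar character.

Here is what the drawing itself shows. The reaction is `C[C:7](C)=[CH2:6].[H]/[N:2]=[C:3](\C)O>>C[C:7]1(C)[NH:2][C:3](C)(O)[CH2:6]1`. Two bonds form, C3-C6 and N2-C7, and the product `C[C:7]1(C)[CH2:6][C:3](C)(O)[NH:2]1` is a saturated ring of four atoms that contains one nitrogen. To fix the names, partner A is `[CH2:6]=[C:7](C)C`, which bears C6 and C7, and partner B is `[H]/[N:2]=[C:3](\C)O`, which bears N2 and C3. C7 carries two methyl groups and C6 is a methylene end. C3 carries a methyl group and a hydroxyl group, and N2 carries one hydrogen.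

From these substituents the forecaster reasoned about the two new bonds. It thought that C6 would be the electron-rich end of the alkene and that C3 would be the electrophilic end of the imine. The forecaster pictured C6 attacking C3, which should leave cation character on C7, where the two methyl groups could support it. It expected N2 to swing in onto C7 only afterwards. The forecaster therefore expected a short C3-C6 distance at the transition state, and it expected N2-C7 to be still long there.

On the barrier, the forecaster argued that the orbital handicap should make the climb costly. It thought that donation from the hydroxyl group would dampen the electrophilic character of C3. It also assumed that part of the cost of the small ring would be felt at the saddle point already. On the look of the transition state, the forecaster judged that one bond would be advanced and the other only starting, and it guessed a geometry midway between the separated partners and the ring, that is, a central one.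

Now to the calculation, beginning with the geometry. At the saddle point the reacting atoms form a ring of four atoms. The optimised structure has a C3-C6 distance of 2.07 Å at the transition state. The forecast of 2.05 Å for C3-C6 is 0.02 Å shorter than the calculated value and counts as a hit. Across the ring the nitrogen end comes next, with an N2-C7 distance of 2.09 Å. On that second contact, the forecast of 2.45 Å for N2-C7 is 0.36 Å longer than the calculated value.

Next comes the height. A word on conventions: unless something else is named, an energy here is an electronic energy at ωB97M-V/def2-TZVP on geometries from B3LYP-D3(BJ)/def2-SVP in the gas phase, and a barrier is counted from the separated molecules. For this closure the computed result is a barrier in electronic energy above the separated molecules at ωB97M-V/def2-TZVP//B3LYP-D3(BJ)/def2-SVP in the gas phase that comes to 62.0 kcal/mol. The blind forecast of 39.0 kcal/mol for the barrier in electronic energy above the separated molecules at ωB97M-V/def2-TZVP//B3LYP-D3(BJ)/def2-SVP in the gas phase lies 23.0 kcal/mol under the calculated value.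

What remains is how far the bonds have come at that point. For this you need to know that the charges are IAO charges and the bond orders are of Wiberg's kind, in the IAO basis, at B3LYP-D3(BJ)/def2-SVP. For the carbon-carbon contact, C3-C6 has made 39% of its change in bond order at the transition state. For the contact at nitrogen, N2-C7 has made 31% of its change in bond order. On average the two forming bonds stand at 35% of their change in bond order. As to the place of the saddle point along the path, the blind forecast that the transition state would be central does not hold: this is an early transition state.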